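Picture what the forecaster had on the desk. It had the drawn structures, the list of bonds that change, the method and the medium. It had no length, no energy and no bond order from any calculation. You can start from the same place.

The reactant is `O=[C:1]1[NH:9][CH2:2][CH:4]=[CH:7][CH2:3]1`, a ring of six atoms. C1 carries the oxygen and is joined to N9 and to C3. N9 is joined to C2, and the one double bond of the ring lies between C4 and C7. The products are `[CH:7]([CH:4]=[CH2:2])=[CH2:3]` and `O=[C:1]=[NH:9]`. What must happen? C1-C3 breaks and C2-N9 breaks. C3-C7 rises to a double bond, and C4-C2 rises to a double bond as well. C7-C4 drops to a single bond, and C1-N9 rises to a double bond. All six reacting atoms lie in one ring.

How did the forecaster go on from there? The forecaster reasoned that C1 would be the atom of the small fragment that holds on to the diene end longest. It expected the carbon-carbon bond to be stretched only a little at the saddle point. The forecaster thought that the lone pair on nitrogen could fold toward the carbonyl carbon while the allylic carbon lets go, so it expected a much longer carbon-nitrogen gap. The forecaster judged that two strong single bonds would be given up for a smaller return in the products, so it expected a costly reaction with a late transition state. On the height of the barrier, the forecaster argued that the purely carbon ring should be very hard to split and that the heteroatoms should ease this somewhat.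

Now to the calculation. On the course of the reaction, the path has a single stage. The saddle point has a single imaginary frequency of 609i cm-1. How long were the two bonds to begin with? The calculation gives a C1-C3 distance of 1.52 Å at the reactant end of the path and a C2-N9 distance of 1.45 Å. At the top it gives lengths of 2.08 Å for C1-C3 and 2.14 Å for C2-N9 at the transition state.

How much bonding is left there? A word on definitions: charges are IAO charges and bond orders are Wiberg bond orders in the IAO basis, at B3LYP-D3(BJ)/def2-SVP. By the calculation, the bond order of C1-C3 at the transition state, 0.38, and that of C2-N9, 0.34, are about the same. It also finds that the two breaking bonds have made 63% of their change in bond order on average at the transition state. The nitrogen carries a charge of -0.33 e on N9 at the reactant end of the path and a charge of -0.47 e on N9 at the transition state.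

Then the energies, and the convention comes with them: what follows is electronic energy at ωB97M-V/def2-TZVP on geometries from B3LYP-D3(BJ)/def2-SVP in the gas phase wherever nothing else is named, with each barrier counted from the minimum at the reactant end of the path. The calculation gives a barrier of 71.3 kcal/mol in electronic energy above the minimum at the reactant end of the path at ωB97M-V/def2-TZVP//B3LYP-D3(BJ)/def2-SVP in the gas phase. For the whole step it gives a reaction energy of 30.1 kcal/mol in electronic energy between the minima at the two ends of the path at ωB97M-V/def2-TZVP//B3LYP-D3(BJ)/def2-SVP in the gas phase.

Take the guesses one at a time. On the carbon-carbon distance, the blind forecast of 2.05 Å for C1-C3 at the transition state came out 0.03 Å too short, which counts as a hit. On the carbon-nitrogen distance, the forecast of 2.45 Å for C2-N9 came out 0.31 Å too long. On the place of the saddle point along the path, the blind forecast that the transition state would be late holds: the transition state is late. On the height, the blind forecast of 50.0 kcal/mol for the barrier in electronic energy above the minimum at the reactant end of the path at ωB97M-V/def2-TZVP//B3LYP-D3(BJ)/def2-SVP in the gas phase came out 21.3 kcal/mol too low.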